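`C[N-:6][N+:4]#[C:3]C(F)(F)F.C=CC[CH:9]=[CH2:7]`

Start with the bonds, and keep your eye on the labels. Two bonds have to be made: C3-C9 forms and N6-C7 forms. The partners are `C[N-:6][N+:4]#[C:3]C(F)(F)F` and `C=CC[CH:9]=[CH2:7]`, and the ring compound they give is `C=CC[C@@H:9]1[C:3](C(F)(F)F)=[N:4][N:6](C)[CH2:7]1`. Read the first partner as drawn. C3 bears the trifluoromethyl group and is triply bonded to N4, which carries the formal positive charge. N6 bears the methyl group and the formal negative charge. In the other partner C9 and C7 make up one of the two double bonds, and C7 is the methylene end. What happens to the bonds that are already there? C3-N4 drops to a double bond, and C9-C7 drops to a single bond. What ring do the reacting atoms make at the saddle point? A ring of five atoms: C3, N4, N6, C7 and C9. The second double bond of the pentadiene takes no part and ends up in the allyl group on C9.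

Now you need an energy, and an energy needs a convention, which for today is this: barriers are counted from the separated molecules; unless something else is named they are given in electronic energy, in the gas phase, at B3LYP-D3(BJ)/def2-SVP. The saddle point and the minima on both sides were optimised at that level, and every other level is a single point on those structures. How high is the barrier where the geometries were found? The computed value is a 1.8 kcal/mol barrier in electronic energy above the separated molecules at B3LYP-D3(BJ)/def2-SVP in the gas phase. And what lies on the far side? The product comes with a reaction energy of -72.4 kcal/mol in electronic energy between the separate, relaxed molecules of the two sides at B3LYP-D3(BJ)/def2-SVP in the gas phase.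

What does each other level make of the same structures? Take the level with the same basis set to begin with. It returns a 1.6 kcal/mol barrier in electronic energy above the separated molecules at PBE0-D3(BJ)/def2-SVP//B3LYP-D3(BJ)/def2-SVP in the gas phase. Set against the geometry's own level, going from B3LYP-D3(BJ)/def2-SVP to PBE0-D3(BJ)/def2-SVP//B3LYP-D3(BJ)/def2-SVP, in electronic energy in the gas phase, moves the barrier, counted from the separated molecules, by 0.2 kcal/mol, which counts as about the same. For the product side you get a reaction energy of -81.7 kcal/mol in electronic energy between the separate, relaxed molecules of the two sides at PBE0-D3(BJ)/def2-SVP//B3LYP-D3(BJ)/def2-SVP in the gas phase.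

Next come the two levels with the other basis set. One of them yields a 7.0 kcal/mol barrier in electronic energy above the separated molecules at ωB97M-V/def2-TZVP//B3LYP-D3(BJ)/def2-SVP in the gas phase. How does that stand against our starting number? Here going from B3LYP-D3(BJ)/def2-SVP to ωB97M-V/def2-TZVP//B3LYP-D3(BJ)/def2-SVP, in electronic energy in the gas phase, raises the barrier, counted from the separated molecules, by 5.2 kcal/mol. Alongside it stands a reaction energy of -75.0 kcal/mol in electronic energy between the separate, relaxed molecules of the two sides at ωB97M-V/def2-TZVP//B3LYP-D3(BJ)/def2-SVP in the gas phase.

One level remains. What does it say? You find an 8.6 kcal/mol barrier in electronic energy above the separated molecules at ωB97X-D/def2-TZVP//B3LYP-D3(BJ)/def2-SVP in the gas phase. Its product side is a reaction energy of -72.5 kcal/mol in electronic energy between the separate, relaxed molecules of the two sides at ωB97X-D/def2-TZVP//B3LYP-D3(BJ)/def2-SVP in the gas phase. And the shift, to close: going from B3LYP-D3(BJ)/def2-SVP to ωB97X-D/def2-TZVP//B3LYP-D3(BJ)/def2-SVP, in electronic energy in the gas phase, raises the barrier, counted from the separated molecules, by 6.8 kcal/mol.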